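In `C[C:4]1=[CH:8][CH2:11][CH:9]=[C:2](Oc2ccccc2)[CH2:7]1` a methyl group sits on C4 and a phenoxy group on C2, and both of these ring carbons are bonded to C7, the saturated carbon that carries H7. The other saturated carbon, C11, carries H11 and has C8 and C9 as neighbours, each with one hydrogen and no other group. The ring has six atoms. Double bonds are drawn at C8-C4 and C2-C9.

The whole step is `C[C:4]1=[CH:8][CH2:11][CH:9]=[C:2](Oc2ccccc2)[CH2:7]1>>C[c:4]1[cH:8][cH:11][cH:9][c:2](Oc2ccccc2)[cH:7]1.[H][H]`. As drawn, from left to right, this step is a loss of dihydrogen from a cyclohexa-1,4-diene to an arene. The bond H11-H7 forms, and H11-C11 and C7-H7 break. Neither substituent stands on a carbon that gives up a hydrogen.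

From the structures one would expect a single cyclic transition state with no intermediate. The forecaster reasoned that the hydrogens would have to be pulled off two carbons standing apart. It expected the new H11-H7 bond to be still weak at the saddle point, and it guessed a figure for the barrier from these two costs. The forecaster judged that the methyl and phenoxy groups would bias neither carbon-hydrogen bond strongly. It assumed that the two departures would be coupled in the cyclic transition state, so that neither would clearly lead. Both carbon-hydrogen bonds should therefore lengthen in step. The forecaster expected a central transition state and a path in one stage.

Two conventions come in here. Energies are given in electronic energy at B3LYP-D3(BJ)/def2-SVP in the gas phase, unless something else is named, and a barrier is counted from the minimum at the reactant end of the path. By bond order is meant the Wiberg bond order in the IAO basis, by charge the IAO charge.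

The atoms to watch on the climb are H11 and H7, which meet in the new bond, and C11 and C7, which hold them in the reactant. 25% into the stretch of the path in which the bonds change, the electronic energy at B3LYP-D3(BJ)/def2-SVP in the gas phase stands at 45.3 kcal/mol above the minimum at the reactant end of the path; H11-H7 is 1.19 Å long (bond order 0.26), H11-C11 is 1.41 Å long (0.62), C7-H7 is 1.40 Å long (0.63).

How high is the barrier? The calculation gives a 48.3 kcal/mol barrier in electronic energy above the minimum at the reactant end of the path at B3LYP-D3(BJ)/def2-SVP in the gas phase. Beside it stands a 52.2 kcal/mol barrier in electronic energy above the minimum at the reactant end of the path at ωB97M-V/def2-TZVP//B3LYP-D3(BJ)/def2-SVP in the gas phase. As to the height, the blind forecast of 43.0 kcal/mol for the barrier in electronic energy above the minimum at the reactant end of the path at B3LYP-D3(BJ)/def2-SVP in the gas phase lies 5.3 kcal/mol under the calculated value.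

Where on the path does the transition state lie? The transition state lies at 35% of the stretch of the path in which the bonds change. The blind forecast that the transition state would be central holds: judged by how far the bond changes have come, the transition state is central.

Do H11-C11 and C7-H7 change together or one after the other? Along the path H11-C11 and C7-H7 change together. On the sequence, the blind forecast that the two bonds would change together along the path is left without a verdict here.

How many stages does the path have? The forecast that the path would run in one stage holds: along the path the bonds change in one stage.

Beyond the saddle point, the bonds to read are H11-H7, H11-C11 and C7-H7. 95% into the stretch of the path in which the bonds change, the electronic energy at B3LYP-D3(BJ)/def2-SVP in the gas phase stands at 24.0 kcal/mol above the minimum at the reactant end of the path; H11-H7 is 0.77 Å long (bond order 0.93), H11-C11 is 2.11 Å long (0.05), C7-H7 is 2.09 Å long (0.05).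

At 95% of that stretch the path is not yet at its end: the energy there lies 24.2 kcal/mol above the minimum at the product end of the path. The step comes with a reaction energy in electronic energy between the minima at the two ends of the path at B3LYP-D3(BJ)/def2-SVP in the gas phase that comes to -0.2 kcal/mol.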